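Problem as set: take the rearrangement `[H]/N=[C:5]1\[C:6](O)([CH2:9]N)[C:4]1(C)C>>[H]/N=[C:5](/[C:6](O)=[C:4](C)C)[CH2:9]N`, in which the reactant `[H]/N=C1/C(C)(C)C1(O)CN` gives the single product `[H]/N=C(\CN)C(O)=C(C)C`. How high is the barrier, and where does the transition state sit between the two sides? The convention for the answer: the level is B3LYP-D3/TZVP in the gas phase and the energies are given in electronic energy, unless something else is named; a barrier is counted from the reactant as the data set optimised it on its own. The RGD1 data set reports no path followed from this saddle point at a DFT level; it assigned the saddle point to this reaction with a trained classifier; the energies, at B3LYP-D3/TZVP, are the set's own, and the bond orders and charges are ours, at B3LYP-D3(BJ)/def2-SVP on the set's geometries. The data set lists this step in the opposite direction: the side told here as the reactant is the one that it lists as the product, and the barrier told here is counted from the data set's own energies of the saddle point and of that side.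

Solution, beginning with the drawings. The reactant is a three-membered carbon ring made of C4, C5 and C6. C5 is the imine carbon, C4 bears two methyl groups, and C6 bears the hydroxyl group and the aminomethyl group whose carbon is C9. The product is an open chain. In it C9 is attached to C5, and C6 and C4 share a double bond. Setting the two drawings side by side gives the list of changes. The ring bond C5-C4 breaks. The exocyclic bond C9-C6 breaks. C9-C5 forms. C6-C4 rises to a double bond. The four reacting atoms C9, C6, C4 and C5 make up a ring of four atoms at the transition state.

Next question for myself: how costly is this, judged from the structures alone? The forecaster reasoned that the pair of the stretching ring bond would feed the new alkene. It thought that the methyl groups on C4 and the oxygen on C6 should help there. The forecaster pictured C5 as the acceptor for the migrating aminomethyl group. It reasoned that a primary alkyl group should be a poor migrant, and that it would have to bridge C6 and C5. The forecaster judged that a neutral alkyl shift joined to ring scission, with no acid or base at hand, should be costly, and that ring opening and the donor groups would take something off the price.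

For the climb the calculation gives a barrier in electronic energy at B3LYP-D3/TZVP in the gas phase (above the reactant as the data set optimised it on its own) that comes to 61.7 kcal/mol. On the barrier: the blind forecast of 38.0 kcal/mol for the barrier in electronic energy at B3LYP-D3/TZVP in the gas phase (above the reactant as the data set optimised it on its own) lies 23.7 kcal/mol under the calculated value. The two sides are separated by a reaction energy of -29.5 kcal/mol in electronic energy at B3LYP-D3/TZVP in the gas phase (between the molecules of the two sides, each as the data set optimised it on its own). For the way back the calculation gives a 91.2 kcal/mol reverse barrier in electronic energy at B3LYP-D3/TZVP in the gas phase (above the product as the data set optimised it on its own).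

Now the geometry of the saddle point. The forecaster expected the ring bond to be far gone, since it thought that this cleavage should drive the shift. It expected the migrating carbon to hang between its old and new partners, with the old bond stretched.

The calculated saddle point shows C9-C6 at 2.20 Å and C5-C4 at 2.46 Å and C9-C5 at 2.41 Å at the transition state. On the old bond of the migrating carbon: the forecast of 2.05 Å for C9-C6 is 0.15 Å shorter than the calculated value and counts as a hit. On the ring bond: the forecast of 2.15 Å for C5-C4 is 0.31 Å shorter than the calculated value.

How far has each bond changed at that one picture? A note on terms: by bond order is meant the Wiberg bond order in the IAO basis, by charge the IAO charge, at B3LYP-D3(BJ)/def2-SVP on the data set's geometries. The two breaking bonds show a C9-C6 bond order of 0.31 at the transition state and a C5-C4 bond order of 0.20. The forming bond shows a C9-C5 bond order of 0.25, and the alkene bond shows a C6-C4 bond order of 1.34. As shares of the change: C9-C6 has made 68% of its change in bond order, and C5-C4 has made 79% of its change in bond order. For the new bond, C9-C5 has made 25% of its change in bond order. Comparing each breaking bond with the forming one: at the transition state, C9-C5 is less advanced than C9-C6, and at the transition state, C5-C4 is further along than C9-C5.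

Where does the charge sit on the four reacting atoms? The calculation gives C9 with a charge of -0.17 e at the transition state and C5 with a charge of 0.11 e. On the alkene pair it gives C4 with a charge of -0.20 e and C6 with a charge of 0.19 e.

Last question, the position of the saddle point. Over the bonds, the three forming and breaking bonds have made 57% of their change in bond order on average.

Answer: a barrier of 61.7 kcal/mol in electronic energy at B3LYP-D3/TZVP in the gas phase (above the reactant as the data set optimised it on its own); a central transition state.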